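What barrier does this step have, and how far does that figure depend on the calculation behind it?

Start with the groups on and next to the reacting atoms in the drawing: `O=c1o[cH:4][c:5](-c2ccccc2)[cH:2][cH:6]1.FC(F)(F)[C:9]#[CH:8]>>O=C1O[C@@H:4]2[C:5](c3ccccc3)=[CH:2][C@H:6]1[C:9](C(F)(F)F)=[CH:8]2`. As drawn, from left to right, this step is a Diels-Alder reaction of a 2-pyrone with an alkyne.

The pyrone `O=c1[cH:6][cH:2][c:5](-c2ccccc2)[cH:4]o1` is a six-membered ring of five carbons and one oxygen. Its four reacting atoms are the carbons C4, C5, C2 and C6, in that sequence along the ring. C4 bears a hydrogen and is bonded to the ring oxygen. C5 bears a phenyl group. C2 bears a hydrogen. C6 bears a hydrogen and is bonded to the carbonyl carbon, which is in turn bonded to the ring oxygen. As drawn, C5-C4 and C6-C2 are double bonds, and C2-C5 is the single bond between them.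

The alkyne `[CH:8]#[C:9]C(F)(F)F` has two reacting atoms. C9 carries the trifluoromethyl group, C8 carries a hydrogen, and C9-C8 is the triple bond.

Two bonds form. C6-C9 joins the pyrone carbon next to the carbonyl carbon to the alkyne carbon with the trifluoromethyl group. C4-C8 joins the pyrone carbon next to the ring oxygen to the alkyne carbon with the hydrogen. C2-C5 rises to a double bond, C6-C2 and C5-C4 each drop to a single bond, and C9-C8 drops to a double bond.

In the product `O=C1O[C@H:4]2[CH:8]=[C:9](C(F)(F)F)[C@@H:6]1[CH:2]=[C:5]2c1ccccc1`, a new six-membered carbon ring runs through C4, C5, C2, C6, C9 and C8, and the ring oxygen and the carbonyl carbon span it from C4 to C6. C4 now bears its hydrogen, the ring oxygen, C5 and C8. C6 now bears its hydrogen, the carbonyl carbon, C2 and C9.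

Barriers from the separated molecules, in electronic energy, in the gas phase, on geometries optimised at B3LYP-D3(BJ)/def2-SVP. At M06-2X/def2-TZVP this step's barrier is 19.7 kcal/mol, at ωB97M-V/def2-TZVP 19.4 kcal/mol: a move by -0.3 kcal/mol. The 163 steps of its class computed alike show -0.5 kcal/mol in the median for that change, eight of ten between -1.0 kcal/mol and -0.1 kcal/mol: this step lies inside that span. Between M06-2X/def2-TZVP and ωB97M-V/def2-TZVP the class's median move is small, -0.5 kcal/mol: on a next step of this class computed alike it is the allowance that counts: 0.5 kcal/mol around the barrier at M06-2X/def2-TZVP with the median added, as in eight of ten or more of these steps. On this step itself 19.7 kcal/mol with the median added gives 19.2 kcal/mol, 0.2 kcal/mol from the 19.4 kcal/mol at ωB97M-V/def2-TZVP: within that allowance; without the median added the miss is 0.3 kcal/mol; this step is one of the 163 steps counted.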